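`[F:6][c:2]1[c:10]([cH:1]ccc1)-[c:7]1[c:5]2c(ccc(Cl)[cH:3]2)[nH][c:4]1C(O)=[O:9]`

The same molecule stands on both sides of the step, an indole with a carboxylic acid on its five-membered ring, a chlorine on its benzo ring and a fluorophenyl ring at C7: `[F:6][c:2]1[c:10]([cH:1]ccc1)-[c:7]1[c:5]2c(ccc(Cl)[cH:3]2)[nH][c:4]1C(O)=[O:9]`. No bond forms or breaks: this is a rotation about the bond between two aromatic rings, through the flat form. The moving part is C7-C10, the single bond from the five-membered ring of the indole to the six-membered ring bearing F6. A neural network potential named OrbMol v2 gave both geometries and energies. Around C7-C10, C2 bears a fluorine, C1 bears a hydrogen, C4 bears an acyl carbon and C5 belongs to a fused ring. Going through the plane brings C4 past C1 and C5 past C2.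

The forecaster reasoned from the drawing alone. The acid on C4 was taken to stay roughly in the indole plane, keeping its conjugation with the ring, and so to press against the aryl ring, which led the forecaster to picture the rings well twisted at the start, with a little conjugation kept across C7-C10 and most contact relieved. In the flat form the forecaster saw the acid meeting H1 and F6 meeting H3, and judged this the easier passage, as the bulky acid avoided the fluorine, whose lone pairs would also have repelled the oxygens of the acid. The five-membered ring, the forecaster noted, splayed its substituents outward and widened both contacts compared with a six-membered ring, and the fluorine was small, although its contact with H3 stayed tight. The acid could also escape by twisting out of the indole plane at some cost in conjugation, and the ring bonds could bend. Conjugation regained between the rings was thought to offset a little of the strain. Together these reasons pointed the forecaster to a moderate barrier.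

The calculation traces the path from the starting form to the final form. The potential aims to copy ωB97M-V with def2-TZVPD. The twist about C7-C10 passes from about 55° through 4° at the top of the barrier to about 55°. The guess for the twist at the start, 57°, lay about 2° too wide. Barriers count from the starting form, as gas-phase electronic energy. The path crests at a saddle point 14.3 kcal/mol above the start. The barrier belongs to a single initial conformer. The guess for the barrier, 9.0 kcal/mol, turned out 5.3 kcal/mol too low. End minus start comes to 0.0 kcal/mol, and the two count as level.

The geometry at the crest can be read along both edges of the molecule. On the edge where C4 faces C1, the closest contact at the top of the barrier is O9···H1 at 1.99 Å. O9 is the carbonyl oxygen of the acid on C4, and H1 sits on C1. On the edge where C5 faces C2, the closest contact at the top of the barrier is H3···F6 at 1.94 Å. H3 sits on the benzo ring and F6 on C2. The torsion C4-C7-C10-C2 measures 174° at the top of the barrier. C7-C10 comes to 1.49 Å at the top of the barrier, against 1.47 Å in the starting form and 1.47 Å in the final form. The angle C7-C10-C1 reads 121° at the top of the barrier, against 122° in the starting form and 122° in the final form. The passage with C4 facing C2 was not computed.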